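A chlorine sits directly on one reacting carbon, and an aromatic ring with two fluorine atoms sits directly on another: `O=[C:8]=[CH:3]Cl.Fc1cc(F)cc([CH:7]=[O:1])c1>>O=[C:8]1[C@H:3](Cl)[C@@H:7](c2cc(F)cc(F)c2)[O:1]1`.

The step drawn here, read from left to right, is a [2+2] cycloaddition of a ketene with a carbonyl compound to a beta-lactone.

The ketene is `O=[C:8]=[CH:3]Cl`. Its C8 stands between two double bonds, one to an oxygen that carries no label and one to C3. C3 bears the chlorine and one hydrogen. The aldehyde is `[O:1]=[CH:7]c1cc(F)cc(F)c1`. Its C7 bears one hydrogen and the aromatic ring, and it has a double bond to O1. Each fluorine on that ring stands meta to the ring carbon that bears C7, and neither stands on a carbon next to that ring carbon. The ring carbon opposite the one bearing C7 carries a hydrogen.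

Two bonds form. C3-C7 joins the chlorine-bearing carbon of the ketene to the aldehyde carbon, and C8-O1 joins the central ketene carbon to the aldehyde oxygen. C3-C8 drops to a single bond, and C7-O1 drops to a single bond. Each reactant gives two atoms to the new ring: C3 and C8 from the ketene, C7 and O1 from the aldehyde.

The product is `O=[C:8]1[O:1][C@H:7](c2cc(F)cc(F)c2)[C@H:3]1Cl`, with a four-membered ring that runs C8, C3, C7, O1 and back to C8. In that ring, C8 bears the unlabelled oxygen through its double bond, C3 bears the chlorine and a hydrogen, and C7 bears the aromatic ring and a hydrogen. C3 and C7 are both stereocentres in the product as drawn.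

Both barriers count from the separated molecules, at B3LYP-D3(BJ)/def2-SVP, with geometries and harmonic frequencies of that level, as ideal gases at 298.15 K and 1 atm each; in this class two molecules meet at the saddle point. From electronic to Gibbs free energy a barrier adds three changes: zero-point energy, thermal enthalpy, and entropy times minus the temperature. The barrier goes from 10.0 kcal/mol in electronic energy to 23.6 kcal/mol in free energy: by +13.6 kcal/mol. The entropy term alone comes to +12.7 kcal/mol: at the saddle point two molecules move as one unit, and free motion has turned into vibration. In the 380 reactions counted for this class the median correction is +14.2 kcal/mol, four in five from +13.6 kcal/mol to +15.1 kcal/mol; here it lies at the lower end of that range. A margin of 0.9 kcal/mol around the electronic barrier plus 14.2 kcal/mol took in at least four in five of these reactions: keep it for a further reaction. Here: 24.2 kcal/mol by the sum, 23.6 kcal/mol by the calculation: 0.6 kcal/mol apart, inside the margin.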